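The bond to be made in `O=[c:7]1[o:2][n:6][c:5](-[c:8]2ccc(Cl)nc2)[o:1]1>>O=[C:7]=[O:2].Clc1cc[c:8]([N:6]=[C:5]=[O:1])cn1` is C8-N6, and the bonds to be broken are C8-C5, N6-O2 and C7-O1: the pyridine carbon C8 moves from C5 to N6, and the ring that holds C5 and N6 opens at two places and gives off carbon dioxide. The reactant is a neutral five-membered ring of the atoms C7, O2, N6, C5 and O1, which counts two ring carbons, two ring oxygens and one ring nitrogen. C7 stands between O1 and O2 and carries a carbonyl oxygen outside the ring. N6 stands between O2 and C5, and C5 stands between N6 and O1. The pyridine ring is attached at C5 through C8. That pyridine ring bears a chlorine on the carbon next to its ring nitrogen, para to C8, and one unlabelled carbon separates C8 from the ring nitrogen. In carbon dioxide, O2-C7 rises to a double bond, and C7 bears its two oxygens alone. In the other product, C5-O1 rises to a double bond, N6 bears C8 and C5, and C5 bears N6 and O1, with a double bond to each. This reaction's class has a card (the numbers of one class's reactions, counted together), which rests on 50 reactions of our own computing; each is, as drawn, a loss of carbon dioxide from a dioxazolone to an isocyanate (the Lossen type); these reactions all start from a 1,4,2-dioxazol-5-one whose position 3 bears a pyridin-3-yl ring with a group at its own position 6. The level is ωB97M-V/def2-TZVP//B3LYP-D3(BJ)/def2-SVP in the gas phase, the energies are electronic, and a barrier counts from the minimum at the reactant end of the path. Eight of ten barriers of the card lie between 44.1 kcal/mol and 45.0 kcal/mol; the median is 44.5 kcal/mol. As an estimate for a member left out, the median of the others has a mean absolute error of 0.3 kcal/mol; for 100% of the members it lies within two kcal/mol. The card's estimate for this reaction, made without it, comes to 44.5 kcal/mol. For this reaction the calculation gives a barrier of 44.2 kcal/mol. Held against the range that eight in ten of the card's barriers fill, this barrier lies at its lower edge, within 0.1 kcal/mol of that end. At 0.3 kcal/mol too high, the estimate's miss is about as large as the card's mean error of 0.3 kcal/mol. At the saddle point, C8-N6 measures 2.13 Å to 2.16 Å in eight of ten of the card's reactions, 2.15 Å by the card's estimate and 2.16 Å in the calculation; C8-C5 measures 1.52 Å to 1.53 Å in eight of ten of the card's reactions, 1.52 Å by the card's estimate and 1.52 Å in the calculation; N6-O2 measures 1.91 Å to 1.95 Å in eight of ten of the card's reactions, 1.93 Å by the card's estimate and 1.91 Å in the calculation; C7-O1 measures 2.06 Å to 2.20 Å in eight of ten of the card's reactions, 2.13 Å by the card's estimate and 2.19 Å in the calculation.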